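`FC(F)(F)[C:8]#[CH:7].C[S:9][OH:4]>>C[S@@:9](/[CH:7]=[CH:8]/C(F)(F)F)=[O:4]`

`O=[N+]([O-])c1cccc([C:8]#[CH:7])c1.C[S:9][OH:4]>>C[S@:9](/[CH:7]=[CH:8]/c1cccc([N+](=O)[O-])c1)=[O:4]`

Read from left to right, both reactions drawn here are of one class: each is a syn addition of a sulfenic acid to an alkyne over five centres, giving the vinyl sulfoxide.

Same in both: one partner is the sulfenic acid, where a methyl group sits on S9, S9 is bonded to O4, and O4 carries H4. The other partner is a terminal alkyne in both, with C7 bearing a hydrogen and triple-bonded to C8. The bond changes are shared as well. C8-H4 forms, C7-S9 forms and O4-H4 breaks, so two bonds form and one breaks. H4 passes from O4 to C8, and S9 ends up on C7. C8-C7 is triple in the alkyne and drawn double in the product. The sulfur-oxygen link is single in the acid and drawn double in the product.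

The one thing changed is the group on C8. In the trifluoromethyl member it is a carbon with three fluorines, bonded straight to C8. In the 3-nitrophenyl member it is a six-membered benzene ring, bonded to C8 through one ring carbon, with a nitro group meta to that attachment. Either way, the group sits directly on an atom of a forming bond. Each product is a vinyl sulfoxide: S9 carries the methyl group, O4 and C7, while C8 carries the former H4 and the varied group, drawn trans to sulfur across the double bond.

Every barrier below is computed at B3LYP-D3(BJ)/def2-SVP in the gas phase; both members' barriers are counted from the separated molecules; no lower barrier is named where the two lie within 1.0 kcal/mol; both kinds of energy are computed on one set of geometries, optimised at B3LYP-D3(BJ)/def2-SVP, with the harmonic frequencies from there; zero-point-corrected means that the zero-point energy of the harmonic vibrations is added to the electronic energy.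

The trifluoromethyl member comes to a barrier of 3.3 kcal/mol in electronic energy, the 3-nitrophenyl member to one of 8.8 kcal/mol; the gap is 5.5 kcal/mol, and the lower barrier is the trifluoromethyl member's.

In the zero-point-corrected energy the calculation gives 3.1 kcal/mol for the trifluoromethyl member and 7.7 kcal/mol for the 3-nitrophenyl member: the two lie 4.6 kcal/mol apart, and the trifluoromethyl member has the lower barrier.

With the change of the kind of energy the trifluoromethyl member's barrier moves by -0.2 kcal/mol and the 3-nitrophenyl member's by -1.1 kcal/mol; with its sign, as the 3-nitrophenyl member's barrier less the trifluoromethyl member's, the gap reads +5.5 kcal/mol and then +4.6 kcal/mol: a move of 0.9 kcal/mol.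

Across 208 counted pairs of 166 reactions in this class, the sizes of the moves have these medians: 1.3 kcal/mol for a barrier, 0.2 kcal/mol for a gap; for eight of ten gaps the move is 0.4 kcal/mol or less; the order that is called in electronic energy, in 96 pairs, stands in the zero-point-corrected energy in 91, is turned round in none and is too close to call in 5; this pair is among those counted.

If a further pair of this class is in question, the estimate of the gap in the zero-point-corrected energy is the gap in electronic energy, to within 0.4 kcal/mol in eight cases of ten; against a gap's 0.2 kcal/mol, a barrier's own median move is 1.3 kcal/mol: twice as much or more; how true the harmonic treatment is lies outside these numbers.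

This pair's own move of the gap, 0.9 kcal/mol, lies beyond the 0.4 kcal/mol that covers eight cases of ten; the pair's order holds: the trifluoromethyl member has the lower barrier in electronic energy and in the zero-point-corrected energy.

How often such an estimate holds was counted on some computed cases of the class; for further cases it may hold less often.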